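Bonds to make and to break, read off `COc1ccc([C:6]#[N+:5][CH2-:1])cc1.C[CH:9]=[CH2:4]>>COc1ccc([C:6]2=[N:5][CH2:1][CH2:4][C@@H:9]2C)cc1`: C6-C9 forms, C1-C4 forms, none breaks outright, and C9-C4 drops to a single bond. As drawn, from left to right, this step is a 1,3-dipolar cycloaddition of a nitrile ylide to an alkene.

Now the two molecules, one at a time. The nitrile ylide is a chain of three heavy atoms: C6, N5 and C1. C6 carries a benzene ring and, as drawn, a triple bond to N5. That ring has a methoxy group para to C6. N5 has a formal plus charge and bears no hydrogen. C1 is a methylene end with a formal minus charge, and it has a single bond to N5 on both sides of the arrow.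

The alkene is propene. C9 bears one hydrogen and the methyl group, and C4 is the terminal methylene carbon with two hydrogens. The labels pair the atoms this way: methylene end C1 bonds to methylene end C4, and the aryl-bearing C6 bonds to the methyl-bearing C9. Neither starting molecule has a stereocentre.

The product `COc1ccc([C:6]2=[N:5][CH2:1][CH2:4][C@@H:9]2C)cc1` holds a five-membered ring, closed by the two new bonds. Its ring atoms run C6, N5, C1, C4, C9 and back to C6. C6 still carries the aryl ring and now has a double bond to N5, with no formal charge left on N5 or C1. C1 and C4 are neighbouring methylene groups. C9 bears the methyl group and one hydrogen, and it is the one stereocentre, drawn with a defined configuration.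

Counted from the separated molecules; in this class two molecules meet at the saddle point; all at B3LYP-D3(BJ)/def2-SVP in the gas phase, the geometries and harmonic frequencies too. Vibrations keep half a quantum each even at absolute zero: the zero-point energy; its change on the way to the saddle point goes into the barrier. This reaction's barrier: 4.3 kcal/mol in electronic energy, 5.5 kcal/mol with zero-point energy; the correction is +1.2 kcal/mol. Four in five of 104 counted reactions of the class show a correction from +1.0 kcal/mol to +1.6 kcal/mol, median +1.4 kcal/mol. Adding 1.4 kcal/mol to the electronic barrier of each of these reactions gave the one with zero-point energy to within 0.4 kcal/mol in at least four cases in five: the margin to keep. For this reaction the sum is 5.7 kcal/mol, the computed barrier 5.5 kcal/mol: a gap of 0.2 kcal/mol, inside the margin.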